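Let us begin with what the forecaster had in front of it: the drawn structures, the list of bonds that change, the level, the medium and what was asked. It had no number from the calculation, neither an energy nor a distance. Let us take this slowly and draw the same thing on the board: `C[C@@H:2]1[CH2:9][O:1][C:3]1=O>>C[CH:2]=[C:3]=O.[CH2:9]=[O:1]`.

The reactant `C[C@@H:2]1[CH2:9][O:1][C:3]1=O` is a lactone with a ring of four atoms. The ring runs from C2 to C9, on to O1, on to C3 and back to C2. C3 carries the carbonyl oxygen, and C2 carries the methyl group. Two ring bonds break, C2-C9 and O1-C3, and they stand opposite each other in the ring. C2-C3 rises to a double bond in the ketene `CC=C=O`, and C9-O1 rises to a double bond in formaldehyde `C=O`.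

The forecaster reasoned that a suprafacial cleavage of this kind should be unfavourable by orbital topology. The forecaster thought that the fragmentation should be strongly uphill as well, with two bonds lost and only two pi bonds gained. A step disfavoured by symmetry and uphill should be costly to cross, and the forecaster judged its barrier from those two burdens. The forecaster inferred that the saddle point should sit toward the products, which would make the transition state late. It reasoned that both ring bonds should already be stretched there, and it expected the O1-C3 distance to be shorter than the C2-C9 distance.

Now we turn to the calculation, and what follows is electronic energy at ωB97M-V/def2-TZVP on geometries from B3LYP-D3(BJ)/def2-SVP in the gas phase wherever nothing else is named, with each barrier counted from the minimum at the reactant end of the path. The overall balance of the step comes to a reaction energy of 34.5 kcal/mol in electronic energy between the minima at the two ends of the path at ωB97M-V/def2-TZVP//B3LYP-D3(BJ)/def2-SVP in the gas phase. Next we look at the climb itself: on the geometries optimised at B3LYP-D3(BJ)/def2-SVP, the saddle point's and those of the minima on both sides, the barrier in electronic energy above the minimum at the reactant end of the path in the gas phase comes to 56.5 kcal/mol at B3LYP-D3(BJ)/def2-SVP, 56.2 kcal/mol at B3LYP-D3(BJ)/6-31G(d), 63.0 kcal/mol at PBE0-D3(BJ)/def2-SVP, 65.6 kcal/mol at ωB97X-D/def2-SVP and 60.7 kcal/mol at ωB97M-V/def2-TZVP. The blind forecast of 58.0 kcal/mol for the barrier in electronic energy above the minimum at the reactant end of the path at ωB97M-V/def2-TZVP//B3LYP-D3(BJ)/def2-SVP in the gas phase lies 2.7 kcal/mol under the calculated value.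

The continuum media go on the board next. Going from the gas phase to the SMD (solvation model based on density) continuum model of acetonitrile at B3LYP-D3(BJ)/def2-SVP, in electronic energy, raises the barrier, counted from the reactant at its lowest located minimum, by 2.1 kcal/mol. Going from the gas phase to the SMD (solvation model based on density) continuum model of toluene at B3LYP-D3(BJ)/def2-SVP, in electronic energy, raises the barrier, counted from the reactant at its lowest located minimum, by 1.4 kcal/mol.

Let us go back to the ring and take the two breaking bonds one at a time. The optimised structures have C2-C9 measuring 1.54 Å at the reactant end of the path and C2-C9 measuring 2.30 Å at the transition state. The forecast of 2.10 Å for C2-C9 is 0.20 Å shorter than the calculated value. Then we write down O1-C3 measuring 1.37 Å at the reactant end of the path and O1-C3 measuring 1.83 Å at the transition state. The forecast of 1.95 Å for O1-C3 is 0.12 Å longer than the calculated value and counts as a hit.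

We want the electrons on the board beside the distances, and charges are IAO charges and bond orders are Wiberg bond orders in the IAO basis, at B3LYP-D3(BJ)/def2-SVP. The bond order of O1-C3 at the transition state, 0.40, is larger than that of C2-C9, 0.33. The other two ring bonds carry a bond order of 1.38 for C2-C3 at the transition state and a bond order of 1.47 for C9-O1.

Around the ring we can write each atom's charge at both places, one atom at a time. The methyl-bearing carbon has -0.18 e on C2 at the reactant end of the path and -0.28 e on C2 at the transition state. Its neighbour in the ring has -0.04 e on C9 at the reactant end of the path and 0.09 e on C9 at the transition state. For the ring oxygen we note -0.36 e on O1 at the reactant end of the path and -0.39 e on O1 at the transition state. The carbonyl carbon has 0.52 e on C3 at the reactant end of the path and 0.45 e on C3 at the transition state.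

Does the path pause anywhere on the way over? The path has a single stage.

How far have the two breaking bonds come? C2-C9 has made 67% of its change in bond order at the transition state, and O1-C3 has made 63% of its change in bond order. The two breaking bonds have made 65% of their change in bond order on average. C2-C9 and O1-C3 are about equally far along at the transition state. That leaves the position of the transition state along the path: the blind forecast that the transition state would be late holds: the transition state is late.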